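`C/[CH:2]=[CH:6]/[CH2:4][S:9][C:8]#[N:7]`

Let us put on the board the ring of atoms in which the bonds change: at the saddle point, the six reacting atoms are N7, C8, S9, C4, C6 and C2. We start from `C/[CH:2]=[CH:6]/[CH2:4][S:9][C:8]#[N:7]` and end at `C[C@@H:2]([CH:6]=[CH2:4])[N:7]=[C:8]=[S:9]`.

Now we read the drawn structures. In the reactant, S9 is bonded to the methylene carbon C4 and to the cyano group, made up of C8 and N7. C2 carries the methyl group and is doubly bonded to C6. The new bond is N7-C2, and S9-C4 breaks. Along the carbon chain, C4-C6 rises to a double bond and C6-C2 drops to a single bond, which leaves C4 as a methylene end. In the other half of the ring's atoms, C8-S9 rises to a double bond, and the triple bond N7-C8 becomes a double bond.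

One set of geometries serves for all of this. The saddle point and the minima on both sides are optimised at B3LYP-D3(BJ)/def2-SVP, and M06-2X/6-311+G(d,p) and ωB97X-D/def2-TZVP are single points on those geometries. What does going to each of these two levels do to the barrier of this step? And how high is the barrier at each level? The level is B3LYP-D3(BJ)/def2-SVP in the gas phase and the energies are given in electronic energy, unless something else is named; a barrier is counted from the reactant at its lowest located minimum.

We take the two levels in turn. Set against B3LYP-D3(BJ)/def2-SVP, M06-2X/6-311+G(d,p)//B3LYP-D3(BJ)/def2-SVP raises the barrier, counted from the reactant at its lowest located minimum, by 6.8 kcal/mol, both in electronic energy in the gas phase. Turning to the remaining level, set against B3LYP-D3(BJ)/def2-SVP, ωB97X-D/def2-TZVP//B3LYP-D3(BJ)/def2-SVP raises the barrier, counted from the reactant at its lowest located minimum, by 8.6 kcal/mol, both in electronic energy in the gas phase.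

With both shifts on the board, we come to the barriers themselves: on the geometries optimised at B3LYP-D3(BJ)/def2-SVP, the saddle point's and those of the minima on both sides, the barrier in electronic energy above the reactant at its lowest located minimum in the gas phase comes to 16.9 kcal/mol at B3LYP-D3(BJ)/def2-SVP, 23.6 kcal/mol at M06-2X/6-311+G(d,p) and 25.5 kcal/mol at ωB97X-D/def2-TZVP.

What remains is the energy between the two ends of the step, `C/C=C/CSC#N` and `C=C[C@H](C)N=C=S`. We begin by writing down a reaction energy in electronic energy between the separate, relaxed molecules of the two sides at B3LYP-D3(BJ)/def2-SVP in the gas phase that comes to -10.2 kcal/mol. Beside it goes a reaction energy in electronic energy between the separate, relaxed molecules of the two sides at M06-2X/6-311+G(d,p)//B3LYP-D3(BJ)/def2-SVP in the gas phase that comes to -5.3 kcal/mol. The board closes with a reaction energy in electronic energy between the separate, relaxed molecules of the two sides at ωB97X-D/def2-TZVP//B3LYP-D3(BJ)/def2-SVP in the gas phase that comes to -5.3 kcal/mol.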